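Notes to self, one step: `C[C:9]#[N:8].C[C:2](C)(N)[CH:3]=O>>C/[C:9](=[N:8]/[CH:3]=O)[C:2](C)(C)N`.

On seeing these structures the forecaster thought of the nitrile inserting into the bond that joins C2 to C3. Reading the drawing: C2 carries two methyl groups and an amino group, C3 is the formyl carbon, C9 is the nitrile carbon with its methyl group, and N8 is the nitrile nitrogen. C2-C3 breaks, C2-C9 forms, C3-N8 forms, and C9-N8 drops to a double bond.

The forecaster judged a cyclic transition state of four atoms electronically unfavourable for a thermal process, and it expected that to push the barrier up. It reasoned that the amino group on C2 could stabilise positive charge there, and that the formyl oxygen could take up negative charge. That polarisation should lower the barrier against a plain hydrocarbon case. The forecaster argued that the formyl carbon would be a poor leaving fragment, and that the nitrile would be weak as nucleophile and as electrophile. The forecaster concluded that the relief would be modest.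

For the geometry, the forecaster pictured C2-C3 well stretched and C2-C9 still long. It reasoned that the bonds would be partly broken and partly formed at that point, and that the polarised character would spread the changes across the whole ring. The transition state should then sit near the middle of the path.

Now the calculation. Partner A is `C[C:2](C)(N)[CH:3]=O`, which bears C2 and C3, and partner B is `C[C:9]#[N:8]`, which bears N8 and C9. The saddle point carries a single imaginary frequency of 688i cm-1, and the path has a single stage.

How high is the climb? For the energies, the level is ωB97M-V/def2-TZVP//B3LYP-D3(BJ)/def2-SVP in the gas phase and the energies are given in electronic energy, unless something else is named; a barrier is counted from the complex of the two partners. One figure for the climb is a barrier of 78.7 kcal/mol in electronic energy above the separated molecules at B3LYP-D3(BJ)/def2-SVP in the gas phase. The other is a barrier of 91.5 kcal/mol in electronic energy above the complex of the two partners at ωB97M-V/def2-TZVP//B3LYP-D3(BJ)/def2-SVP in the gas phase. The blind forecast of 58.0 kcal/mol for the barrier in electronic energy above the complex of the two partners at ωB97M-V/def2-TZVP//B3LYP-D3(BJ)/def2-SVP in the gas phase came out 33.5 kcal/mol too low. Across the whole step the calculation gives a reaction energy of -4.6 kcal/mol in electronic energy between the minima at the two ends of the path at ωB97M-V/def2-TZVP//B3LYP-D3(BJ)/def2-SVP in the gas phase.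

On distortion, the electronic distortion energy of partner B at B3LYP-D3(BJ)/def2-SVP in the gas phase, 12.2 kcal/mol, is smaller than that of partner A, 66.0 kcal/mol. Beside that stands an electronic interaction energy of 0.4 kcal/mol between the two distorted partners at the transition state at B3LYP-D3(BJ)/def2-SVP in the gas phase.

Next the frontier orbitals. Partner A brings the HOMO of partner A at -6.7 eV at B3LYP-D3(BJ)/def2-SVP and the LUMO of partner A at -0.7 eV at B3LYP-D3(BJ)/def2-SVP. Partner B brings the HOMO of partner B at -9.0 eV at B3LYP-D3(BJ)/def2-SVP and the LUMO of partner B at 0.8 eV at B3LYP-D3(BJ)/def2-SVP. Across the two pairings, the gap from the HOMO of partner B to the LUMO of partner A at B3LYP-D3(BJ)/def2-SVP, 8.3 eV, is larger than the gap from the HOMO of partner A to the LUMO of partner B at B3LYP-D3(BJ)/def2-SVP, 7.6 eV.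

Then the ring itself. The product carries a C2-C9 distance of 1.55 Å at the product end of the path, and the optimised saddle point has a C2-C9 distance of 2.50 Å at the transition state. The forecast of 2.25 Å for C2-C9 came out 0.25 Å too short. The reactant side starts from a C2-C3 distance of 1.53 Å at the reactant end of the path, and the saddle point stands at a C2-C3 distance of 2.15 Å at the transition state. The forecast of 2.15 Å for C2-C3 came out exactly right, which counts as a hit. The remaining new link stands at a C3-N8 distance of 1.70 Å in the saddle point, and the product has a C3-N8 distance of 1.38 Å at the product end of the path.

How far has each bond come? By bond order is meant the Wiberg bond order in the IAO basis, by charge the IAO charge, at B3LYP-D3(BJ)/def2-SVP. The bond order of C3-N8 at the transition state, 0.55, is larger than that of C2-C9, 0.21. The nitrile link stands at a C9-N8 bond order of 2.24 at the transition state. C2-C9 has made 23% of its change in bond order, C3-N8 has made 48% of its change in bond order, and C2-C3 has made 61% of its change in bond order. The three forming and breaking bonds have made 44% of their change in bond order on average, with a synchronicity of 0.76 at the transition state. The blind forecast that the transition state would be central holds: the saddle point is central.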